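A: The forecaster saw the structures, the bonds that change, the level, the medium and the question asked; it saw no number of the calculation. The step as drawn is `CO[C@H:9]1[C:1](=O)[CH:3]=[C:8]1C>>CO/[CH:9]=[C:8](/C)[CH:3]=[C:1]=O`.

B: What can be read off that drawing?

A: The reactant has a four-membered ring. C9 carries the methoxy group and a hydrogen, C1 is the carbonyl carbon, C8 carries the methyl group, and C3 and C8 share the ring double bond.

B: And the right-hand side?

A: The ring is gone. C1-C9 breaks, C1-C3 rises to a double bond, C8-C9 rises to a double bond, and C3-C8 drops to a single bond. C1 ends up bonded to C3 and to the oxygen, while the methoxy group stays on C9.

B: What kind of step is this, then?

A: The step drawn here, read from left to right, is an electrocyclic ring opening of a cyclobutenone to a vinylketene.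

B: How did the forecaster get from there to a barrier?

A: The forecaster reasoned that a carbonyl carbon in the ring should ease the opening into a ketene. It reasoned that the attached vinyl unit should stabilize the developing ketene carbonyl.

B: Did the substituents enter into it?

A: The forecaster thought that the methoxy group should stabilize partial positive character developing at C9. It thought that the methyl group on C8 should add some stabilization to the emerging diene. The forecaster concluded that the barrier should lie somewhat below that of a bare cyclobutene.

B: What about the geometry of the transition state?

A: The forecaster pictured C1-C9 as well stretched and not yet severed. It assumed that the ring would have to pucker and twist before the termini rotate. The forecaster reasoned that a weakly exothermic to roughly thermoneutral step should give a geometry balanced between the two ends. It concluded that the transition state should be central.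

B: Then let us go to the calculation. How high is the climb?

A: Energies are given in electronic energy at M06-2X/def2-TZVP//B3LYP-D3(BJ)/def2-SVP in the gas phase, unless something else is named, and a barrier is counted from the minimum at the reactant end of the path. Opening the ring takes a 35.6 kcal/mol barrier in electronic energy above the minimum at the reactant end of the path at M06-2X/def2-TZVP//B3LYP-D3(BJ)/def2-SVP in the gas phase. The blind forecast of 26.0 kcal/mol for the barrier in electronic energy above the minimum at the reactant end of the path at M06-2X/def2-TZVP//B3LYP-D3(BJ)/def2-SVP in the gas phase lies 9.6 kcal/mol under the calculated value.

B: And where does the step end?

A: The product lies at the end of a -6.8 kcal/mol reaction energy in electronic energy between the minima at the two ends of the path at M06-2X/def2-TZVP//B3LYP-D3(BJ)/def2-SVP in the gas phase.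

B: What kind of saddle point connects the two?

A: The optimised structure has a single imaginary frequency of 616i cm-1. Along the path the bonds change in one stage.

B: Which distance belongs to the breaking bond?

A: The ring bond opens from a C1-C9 distance of 1.57 Å at the reactant end of the path to a C1-C9 distance of 2.11 Å at the transition state. The forecast of 2.10 Å for C1-C9 is 0.01 Å shorter than the calculated value and counts as a hit.

B: How far have the four bonds come?

A: By bond order is meant the Wiberg bond order in the IAO basis, by charge the IAO charge, at B3LYP-D3(BJ)/def2-SVP. The breaking bond appears as C1-C9 with a bond order of 0.40 at the transition state. The other three appear as C1-C3 with a bond order of 1.34, C8-C9 with a bond order of 1.29 and C3-C8 with a bond order of 1.39. C1-C9 stands at 59% of its change in bond order. As for the look of the saddle point, the blind forecast that the transition state would be central holds: the saddle point is central.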